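Look at which groups sit on the reacting atoms in this reaction: `CO[B:4](OC)[CH2:3][CH:1]=[CH2:9].FC[CH:7]=[O:5]>>CO[B:4](OC)[O:5][C@@H:7](CF)[CH2:9][CH:1]=[CH2:3]`. The step drawn here, read from left to right, is an allylboration of an aldehyde. What does each molecule bring? In the boron compound `[CH2:9]=[CH:1][CH2:3][B:4](OC)OC`, B4 bears two methoxy groups and the methylene carbon C3, and C3 carries the alkene, which runs from C1 to the methylene end C9. In the aldehyde `[O:5]=[CH:7]CF`, the carbonyl carbon C7 bears one hydrogen and a fluoromethyl group, and O5 is the carbonyl oxygen. Which bonds change? C9-C7 forms, B4-O5 forms and C3-B4 breaks. Along the chain, C9-C1 drops to a single bond and C1-C3 rises to a double bond, while O5-C7 drops to a single bond. At the saddle point the reacting atoms form a ring of six atoms, a boat. In the product `[CH2:3]=[CH:1][CH2:9][C@H:7](CF)[O:5][B:4](OC)OC`, C7 bears O5, C9, the fluoromethyl group and one hydrogen, B4 bears O5 in place of C3, and C3 is the new methylene end of the alkene. Electronic energies in the gas phase, barriers from the separated molecules; both levels on geometries from B3LYP-D3(BJ)/def2-SVP. The barrier of this step: 13.0 kcal/mol at B3LYP/def2-SVP; 4.6 kcal/mol at B3LYP-D3(BJ)/def2-SVP; the move, -8.4 kcal/mol. Its class, 56 steps computed alike, has a median of -9.2 kcal/mol for that change, with eight of ten from -10.1 kcal/mol to -7.9 kcal/mol: this step lies inside that span. For a next step computed alike expect the barrier at B3LYP-D3(BJ)/def2-SVP within 1.3 kcal/mol of its barrier at B3LYP/def2-SVP plus the class's median: eight of ten or more of the counted steps lay inside. Taken as it is, this step's barrier at B3LYP/def2-SVP misses the one at B3LYP-D3(BJ)/def2-SVP by 8.4 kcal/mol; once the median is added the distance is 0.8 kcal/mol (the sum: 3.8 kcal/mol): within the allowance. This step is itself among the 56 steps counted. With the geometries unchanged, a better level, ωB97M-V/def2-TZVP, gives this step a barrier of 11.8 kcal/mol.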